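Look at `C[CH2:9][C:7](=O)O.N[NH:8]N>>C[CH3:9].N[N:8](N)[C:7](=O)O`: C9-H8 and C7-N8 have to be made, N8-H8 and C9-C7 have to be broken. The class of this step gathers steps that start from two molecules, drawn from a public data set and recomputed alike, in each of which, as here, a carbon-hydrogen bond forms, a carbon-nitrogen bond forms, a carbon-carbon bond breaks and a hydrogen-nitrogen bond breaks. The sorting looks at the changing bonds and at which of them share an atom, at nothing beyond in the molecules; the members hold up to 10 non-hydrogen atoms. What does each molecule bring to those four bonds? One molecule is propanoic acid, a chain of three carbons. Its methylene carbon, C9, carries two hydrogens and a methyl group, and it is bonded to the carboxyl carbon, C7. C7 bears a carbonyl oxygen and a hydroxyl group, and it has no hydrogen of its own. The other molecule is triazane, a chain of three nitrogens with N8 in the middle. N8 carries an amino group on each side and one hydrogen, H8. Neither molecule has a formal charge as drawn. Which atoms change partners? H8 passes from N8 to C9, and C7 passes from C9 to N8. At the saddle point the reacting atoms form a ring of four atoms: C9, H8, N8 and C7. And what comes out? One product is ethane, with the former H8 now on C9. The other is a triazane whose middle nitrogen, N8, now bears the carboxyl group through C7. Gas phase, electronic energies, barriers from the separated molecules; the geometries come from B3LYP-D3(BJ)/def2-SVP. 70.0 kcal/mol at B3LYP/def2-SVP, 63.8 kcal/mol at B3LYP-D3(BJ)/def2-SVP: this step's barrier moves by -6.2 kcal/mol between the two. Over 90 steps of the class, computed alike, that change has a median of -6.2 kcal/mol; its middle eight tenths run from -7.7 kcal/mol to -4.5 kcal/mol: this step lies inside that span. What carries over to a next step computed alike is the barrier at B3LYP/def2-SVP plus the class's median, with an allowance of 1.7 kcal/mol, as an estimate of the barrier at B3LYP-D3(BJ)/def2-SVP: the sum lay that near in eight of ten or more of the steps counted. Taken as it is, this step's barrier at B3LYP/def2-SVP misses the one at B3LYP-D3(BJ)/def2-SVP by 6.2 kcal/mol; once the median is added the distance is 0.0 kcal/mol (the sum: 63.8 kcal/mol): within the allowance. This step is itself among the 90 steps counted.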